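The forecaster could see two drawings, the list of bonds that change, and nothing that a calculation had produced. The starting material is `C/[C:9](N)=[CH:4]/C[CH:1]=[O:2]`, an open chain with an aldehyde at one end and, one methylene further along, a carbon-carbon double bond whose outer carbon C9 carries a methyl and an amino group. The product is `C[C@]1(N)O[C@H]2C[C@H]21`. With labels the step reads `C/[C:9](N)=[CH:4]/C[CH:1]=[O:2]>>C[C@:9]1(N)[O:2][C@H:1]2C[C@H:4]21`. Two bonds are new. C1-C4 forms, and with the methylene between these two carbons it closes a three-membered ring. C9-O2 forms and closes a four-membered ring of C9, O2, C1 and C4. The two rings share the C1-C4 edge. The reacting atoms themselves make a ring of four.

The forecaster reasoned that C4, pushed by the nitrogen lone pair on C9, would attack the aldehyde carbon. It reasoned that the carbon-carbon bond should already be close to bonding at the top of the hill, since it would have to pull the oxygen toward C9. The carbon-oxygen contact was expected to be the longer of the two, because the forecaster thought its closure would trail the attack. The forecaster argued that the step would have to pay for two pi bonds and build two small rings at once. From that cost it expected a saddle point lying toward the product side, and it expected a high barrier to go with it.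

Now to what the calculation gives, starting with the geometry of the saddle point. The carbon-carbon contact comes out as C1-C4 at 1.58 Å at the transition state, and the forecast of 1.90 Å for C1-C4 came out 0.32 Å too long. For reference, the finished ring has C1-C4 at 1.51 Å at the product end of the path. The calculation puts the carbon-oxygen contact as C9-O2 at 2.28 Å at the transition state, and the forecast of 2.20 Å for C9-O2 came out 0.08 Å too short, which counts as a hit. The closed four-membered ring has C9-O2 at 1.50 Å at the product end of the path.

Lengths are one way to look at the saddle point, and bond orders are another; bond orders are Wiberg bond orders in the IAO basis and charges are IAO charges, at B3LYP-D3(BJ)/def2-SVP. By that count, C1-C4 has covered 83% of the way to its product bond order at the transition state, while C9-O2 has covered 25% of the way to its product bond order. The motion across the top is a single imaginary frequency of 584i cm-1, and of the stretching of the two forming bonds in the imaginary mode, C9-O2 makes up 83%. Oxygen is where the charge changes: the calculation gives O2 with a charge of -0.40 e at the reactant end of the path and O2 with a charge of -0.68 e at the transition state. Averaged over both new bonds, on average the two forming bonds stand at 54% of their change in bond order. On the place of the saddle point along the path: the blind forecast that the transition state would be late does not hold: the saddle point is central.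

That leaves the energies, and a word on how they are counted: barriers are counted from the minimum at the reactant end of the path; unless something else is named they are given in electronic energy, in the gas phase, at M06-2X/def2-TZVP//B3LYP-D3(BJ)/def2-SVP. From end to end the calculation gives a reaction energy of 26.8 kcal/mol in electronic energy between the minima at the two ends of the path at M06-2X/def2-TZVP//B3LYP-D3(BJ)/def2-SVP in the gas phase. The climb was checked with a second functional, which gives a barrier of 54.7 kcal/mol in electronic energy above the minimum at the reactant end of the path at ωB97M-V/def2-TZVP//B3LYP-D3(BJ)/def2-SVP in the gas phase. The reference method gives a barrier of 55.3 kcal/mol in electronic energy above the minimum at the reactant end of the path at M06-2X/def2-TZVP//B3LYP-D3(BJ)/def2-SVP in the gas phase, and the blind forecast of 50.0 kcal/mol for the barrier in electronic energy above the minimum at the reactant end of the path at M06-2X/def2-TZVP//B3LYP-D3(BJ)/def2-SVP in the gas phase came out 5.3 kcal/mol too low.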